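Start with what is drawn. The diene `C/[CH:3]=[CH:6]/[CH:4]=[CH:1]/Cl` carries a methyl group on C3 and a chlorine on C1, its two ends. The alkene partner `N#C/[CH:5]=[CH:8]/Cl` has a cyano group on C5 and a chlorine on C8. In the product `C[C@@H:3]1[CH:6]=[CH:4][C@H:1](Cl)[C@H:8](Cl)[C@H:5]1C#N` the four substituted carbons sit next to one another in a cyclohexene. Two bonds form, C3-C5 and C1-C8. C3-C6, C4-C1 and C5-C8 each drop to a single bond, and C6-C4 rises to a double bond. The reacting atoms form a ring of six at the transition state, in the exo arrangement.

How high is the climb? The forecaster reasoned that the cyano group would polarise the alkene partner and that methyl and chlorine would do only a little for the diene. It thought that substituents at both ends of both partners should add something to the cost, and that the two chlorines meeting at C1 and C8 should add a little as well. For the energy released, the forecaster reasoned that trading pi bonds for sigma bonds should pay well, and that lost conjugation and the neighbouring substituents in the new ring should take part of it back.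

A word on conventions: what follows is electronic energy at ωB97M-V/def2-TZVP on geometries from B3LYP-D3(BJ)/def2-SVP in the gas phase wherever nothing else is named, with each barrier counted from the separated molecules. For this saddle point the calculation gives an 18.9 kcal/mol barrier in electronic energy above the separated molecules at ωB97M-V/def2-TZVP//B3LYP-D3(BJ)/def2-SVP in the gas phase. On the climb, the blind forecast of 22.0 kcal/mol for the barrier in electronic energy above the separated molecules at ωB97M-V/def2-TZVP//B3LYP-D3(BJ)/def2-SVP in the gas phase came out 3.1 kcal/mol too high. The product side shows a reaction energy in electronic energy between the separate, relaxed molecules of the two sides at ωB97M-V/def2-TZVP//B3LYP-D3(BJ)/def2-SVP in the gas phase that comes to -45.9 kcal/mol. The blind forecast of -35.0 kcal/mol for the reaction energy in electronic energy between the separate, relaxed molecules of the two sides at ωB97M-V/def2-TZVP//B3LYP-D3(BJ)/def2-SVP in the gas phase came out 10.9 kcal/mol too high.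

That barrier is one of several correct figures for the same saddle point. Next in line, going from electronic energy to electronic energy with zero-point energy at B3LYP-D3(BJ)/def2-SVP in the gas phase raises the barrier, counted from the separated molecules, by 1.7 kcal/mol. The enthalpy of activation is the difference in heat content between the saddle point and the starting molecules, thermal terms included. Computed here is a 19.7 kcal/mol barrier in enthalpy above the separated molecules at ωB97M-V/def2-TZVP//B3LYP-D3(BJ)/def2-SVP in the gas phase. The free energy is another matter: going from electronic energy to free energy (harmonic, 1 atm) at B3LYP-D3(BJ)/def2-SVP in the gas phase raises the barrier, counted from the separated molecules, by 15.2 kcal/mol. With the low modes treated after Grimme the result is a 34.6 kcal/mol barrier in free energy (low modes after Grimme, 1 atm) above the separated molecules at ωB97M-V/def2-TZVP//B3LYP-D3(BJ)/def2-SVP in the gas phase. Changing the standard state leaves a 32.7 kcal/mol barrier in free energy (low modes after Grimme, 1 M) above the separated molecules at ωB97M-V/def2-TZVP//B3LYP-D3(BJ)/def2-SVP in the gas phase.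

Then there is the choice of method on fixed geometries: with the saddle point and the minima on both sides kept as optimised at B3LYP-D3(BJ)/def2-SVP, the barrier in electronic energy above the separated molecules in the gas phase comes to 12.9 kcal/mol at B3LYP-D3(BJ)/def2-SVP, 16.5 kcal/mol at B3LYP-D3(BJ)/def2-TZVP, 15.1 kcal/mol at M06-2X/6-311+G(d,p), 17.8 kcal/mol at ωB97X-D/def2-SVP and 18.9 kcal/mol at ωB97M-V/def2-TZVP. Against the geometry's own method, going from B3LYP-D3(BJ)/def2-SVP to B3LYP-D3(BJ)/def2-TZVP//B3LYP-D3(BJ)/def2-SVP, in electronic energy in the gas phase, raises the barrier, counted from the separated molecules, by 3.7 kcal/mol. Likewise, going from B3LYP-D3(BJ)/def2-SVP to M06-2X/6-311+G(d,p)//B3LYP-D3(BJ)/def2-SVP, in electronic energy in the gas phase, raises the barrier, counted from the separated molecules, by 2.2 kcal/mol. Finally, going from B3LYP-D3(BJ)/def2-SVP to ωB97X-D/def2-SVP//B3LYP-D3(BJ)/def2-SVP, in electronic energy in the gas phase, raises the barrier, counted from the separated molecules, by 4.9 kcal/mol.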